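`CC[C:6]([C:4](C)=[CH2:7])=[CH2:3].FC(F)C[CH:1]=[O:2]`

"When somebody quotes the barrier of this step, which number do they mean, and how many are there?"

Begin with the ring of six atoms in which the bonds change, C7, C4, C6, C3, O2 and C1, all labelled in `CC[C:6]([C:4](C)=[CH2:7])=[CH2:3].FC(F)C[CH:1]=[O:2]>>CC[C:6]1=[C:4](C)[CH2:7][C@@H:1](CC(F)F)[O:2][CH2:3]1`. As drawn, from left to right, this step is a hetero-Diels-Alder reaction of a diene with a heterodienophile. The drawing tells us what has to happen. C7 is joined to C1, and C3 is joined to O2, so two bonds form and a six-membered ring closes. C7-C4 drops to a single bond, and so does C6-C3. C4-C6 rises to a double bond, and C1-O2 drops to a single bond. C4 keeps its methyl group, C6 its ethyl group and C1 its difluoroethyl group. The transition state is exo.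

Two questions are now open. How high does that saddle point stand above the two starting molecules? And what becomes of the figure when we change the kind of energy or the level of theory?

A number needs a convention, so let us fix one: here the level is ωB97M-V/def2-TZVP//B3LYP-D3(BJ)/def2-SVP in the gas phase, energies are told in electronic energy and a barrier is measured from the separated molecules, save where something else is named. On that footing the calculation finds a barrier of 23.8 kcal/mol in electronic energy above the separated molecules at ωB97M-V/def2-TZVP//B3LYP-D3(BJ)/def2-SVP in the gas phase.

Now walk through the kinds of energy, one at a time. Zero-point energy enters with a barrier of 25.8 kcal/mol in electronic energy with zero-point energy above the separated molecules at ωB97M-V/def2-TZVP//B3LYP-D3(BJ)/def2-SVP in the gas phase. The following term is the heat taken up at constant pressure on the way to the saddle point. For this step we have a barrier of 25.0 kcal/mol in enthalpy above the separated molecules at ωB97M-V/def2-TZVP//B3LYP-D3(BJ)/def2-SVP in the gas phase. The next kind brings a barrier of 39.4 kcal/mol in free energy (harmonic, 1 atm) above the separated molecules at ωB97M-V/def2-TZVP//B3LYP-D3(BJ)/def2-SVP in the gas phase. The treatment of the low modes is a further choice, and with it comes a barrier of 39.8 kcal/mol in free energy (low modes after Grimme, 1 atm) above the separated molecules at ωB97M-V/def2-TZVP//B3LYP-D3(BJ)/def2-SVP in the gas phase. The standard state is the remaining choice, which gives a barrier of 37.5 kcal/mol in free energy (harmonic, 1 M) above the separated molecules at ωB97M-V/def2-TZVP//B3LYP-D3(BJ)/def2-SVP in the gas phase. Beside that stands a barrier of 37.9 kcal/mol in free energy (low modes after Grimme, 1 M) above the separated molecules at ωB97M-V/def2-TZVP//B3LYP-D3(BJ)/def2-SVP in the gas phase.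

Then comes the level of theory. On the geometries optimised at B3LYP-D3(BJ)/def2-SVP, the saddle point's and those of the minima on both sides, the barrier in electronic energy above the separated molecules in the gas phase comes to 15.8 kcal/mol at B3LYP-D3(BJ)/def2-SVP, 15.0 kcal/mol at B3LYP-D3(BJ)/6-31G(d), 19.2 kcal/mol at PBE0-D3(BJ)/def2-TZVP, 22.6 kcal/mol at ωB97X-D/6-311+G(d,p) and 23.8 kcal/mol at ωB97M-V/def2-TZVP. Each method can also be placed beside the one that produced the geometries. To start, set against B3LYP-D3(BJ)/def2-SVP, B3LYP-D3(BJ)/6-31G(d)//B3LYP-D3(BJ)/def2-SVP moves the barrier, counted from the separated molecules, by 0.8 kcal/mol: the two values count as about the same; both barriers are in electronic energy in the gas phase. Next, set against B3LYP-D3(BJ)/def2-SVP, PBE0-D3(BJ)/def2-TZVP//B3LYP-D3(BJ)/def2-SVP raises the barrier, counted from the separated molecules, by 3.4 kcal/mol; both barriers are in electronic energy in the gas phase. Then, set against B3LYP-D3(BJ)/def2-SVP, ωB97X-D/6-311+G(d,p)//B3LYP-D3(BJ)/def2-SVP raises the barrier, counted from the separated molecules, by 6.8 kcal/mol; both barriers are in electronic energy in the gas phase.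

Finally, where does the step lead? The path ends with a reaction energy of -25.7 kcal/mol in electronic energy between the minima at the two ends of the path at B3LYP-D3(BJ)/def2-SVP in the gas phase. The step also has a reaction energy of -26.8 kcal/mol in electronic energy between the minima at the two ends of the path at ωB97M-V/def2-TZVP//B3LYP-D3(BJ)/def2-SVP in the gas phase.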